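`CC(C)[C:5]1=[CH:6][CH2:2][C:9](=O)[O:7][C@H:4]1C`

The two bonds that have to be broken are C2-C9 and C4-O7: C2-C9 breaks and C4-O7 breaks, and in the same step C2-C6 rises to a double bond, C5-C4 rises to a double bond, O7-C9 rises to a double bond, and C6-C5 drops to a single bond. The whole change, with labels on the reacting atoms, is `CC(C)[C:5]1=[CH:6][CH2:2][C:9](=O)[O:7][C@H:4]1C>>CC(C)/[C:5]([CH:6]=[CH2:2])=[CH:4]/C.O=[C:9]=[O:7]`. The reactant, `CC(C)[C:5]1=[CH:6][CH2:2][C:9](=O)[O:7][C@H:4]1C`, is a cyclic ester. Its six-membered ring holds five carbons and one oxygen, and it has one carbon-carbon double bond. Read around the ring from the oxygen, O7 is bonded to the carbonyl carbon C9, C9 to the methylene carbon C2, C2 to C6, C6 to C5 through the ring's double bond, C5 to C4, and C4 back to O7. Two groups sit on the ring. The isopropyl group stands on C5, a carbon of the double bond. The methyl group stands on C4, the neighbour of C5 and of the ring oxygen; C4 also bears one hydrogen and is the stereocentre of the reactant. C6 bears one hydrogen, and C2 bears two. The ring opens into two molecules, the diene `[CH2:2]=[CH:6]/[C:5](=[CH:4]\C)C(C)C` and carbon dioxide, `O=[C:9]=[O:7]`. Carbon dioxide contains C9, its carbonyl oxygen and O7. The other four ring carbons make up the chain of the diene, in the order C2, C6, C5, C4. C2 is now a methylene end and C6 an inner carbon with one hydrogen. C5, the other inner carbon, still carries the isopropyl group. C4, at the opposite end of the chain, still carries the methyl group and its hydrogen, and it is now a double-bond carbon, with the stereocentre gone.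

A card of this reaction's class is counted over 55 reactions that we have computed ourselves, each with a path that joins its two ends; each is, as drawn, a retro-hetero-Diels-Alder loss of carbon dioxide from a 3,6-dihydro-2-pyranone to a diene; all of them are computed here along the path that forms the new stereogenic double bond in the (Z) form, and start from a 3,6-dihydro-2-pyranone with groups at position 6 and on the double bond. A barrier counts from the minimum at the reactant end of the path; all energies are electronic, at ωB97M-V/def2-TZVP//B3LYP-D3(BJ)/def2-SVP in the gas phase. Eight of ten barriers of the card lie between 42.1 kcal/mol and 50.2 kcal/mol; the median is 46.4 kcal/mol. How far such an estimate carries, the members show: left out in turn and given the median of the others, they are missed by 2.9 kcal/mol on the mean; for 31% of them the estimate lies within two kcal/mol. Left out in its turn, this reaction is given 46.4 kcal/mol. Calculated, the barrier is 50.6 kcal/mol. That lies over the upper end of the span of the card's middle eight tenths. At 4.2 kcal/mol too low, the estimate's miss is larger than the card's mean error of 2.9 kcal/mol. At the saddle point, for C2-C9 eight of ten of the card's reactions have 1.72 Å to 1.79 Å, the card estimates 1.76 Å, and the calculation gives 1.78 Å; for C4-O7 eight of ten of the card's reactions have 2.19 Å to 2.29 Å, the card estimates 2.25 Å, and the calculation gives 2.24 Å. Judged by how far the bond changes have come, the transition state is central.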